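Molecule A, `CCc1c(N(CC2CC2)C[C@@H]2CCOC2)c2cc[cH:7][c:4](-[c:5]3[c:3]([O:2][CH3:10])cc(C)c[c:8]3[CH3:1])[n:11]2[n:6]1`, consists of a benzene ring joined by the single bond C4-C5 to a fused pair of rings, a six-membered ring and a five-membered ring, with N11 at the fusion and N6 bonded to it in the five-membered ring. Molecule B, `COCc1cc(=O)n2n[c:19]([CH3:16])[c:14](-[c:17]3[c:15](OC)ccc[cH:18]3)[c:12]2[nH]1`, likewise consists of a benzene ring, joined by the single bond C14-C17 to a fused pair of a five-membered ring and a six-membered ring. The source of both energies and geometries is OrbMol v2, which is a neural network potential. Both molecules therefore present a benzene ring on a fused pair of rings, and the difference at the moving part begins with the ring that holds the axis: C4 stands in a six-membered ring, C14 in a five-membered ring. The step, each time, is a turn around the bond linking two aromatic rings, through the flat form. A sound answer reads the neighbours of each axis before it turns to any energy. Around C4-C5 of molecule A, N11 belongs to a fused ring, C7 bears a hydrogen, C8 bears a methyl group and C3 bears a methoxy group. Going through the plane brings N11 of molecule A past C3 and C7 past C8. Barriers count from the starting form, as gas-phase electronic energy. The path of this rotation runs through a saddle point 32.2 kcal/mol above the start for molecule A. One starting conformer of each molecule was followed. At the top of the barrier the twist of one ring against the other of molecule A comes to 12°; it is about 75° in the starting form and about 70° in the final form. At the top of the barrier the dihedral angle N11-C4-C5-C8 of molecule A comes to 172°. Where N11 of molecule A passes C3, N6···O2 closes to 2.52 Å at the top of the barrier. Where C7 of molecule A passes C8, the nearest approach is H7···H1 at 1.94 Å. C4-C5 of molecule A reads 1.50 Å at the top of the barrier, against 1.48 Å in the starting form and 1.48 Å in the final form. The group joined through C3-O2 of molecule A turns as well. The end of molecule A lies at 0.1 kcal/mol against the start, which counts as level. The potential was trained to match ωB97M-V with def2-TZVPD. The second drawing now takes the same reading, neighbour by neighbour. Around C14-C17 of molecule B, C19 bears a methyl group, C12 belongs to a fused ring, C15 bears a methoxy group and C18 bears a hydrogen. At the top of the barrier C19 of molecule B faces C18 and C12 faces C15. The same kind of path crosses a barrier of 5.4 kcal/mol for molecule B. The twist about C14-C17 of molecule B reads 1° at the top of the barrier, against about 40° in the starting form and about 40° in the final form. Where C19 of molecule B passes C18, H16···H18 closes to 2.01 Å at the top of the barrier. One way over the top was computed in each molecule, and others may exist. The end of molecule B lies at 0.7 kcal/mol against the start, which counts as level. Which of the barriers stands higher, and by how much? The barrier of molecule A is 26.8 kcal/mol higher than that of molecule B. Away from the axis, molecule A carries an ethyl group and an amino group on its five-membered ring, while molecule B carries a methoxymethyl group and a ring carbonyl on its six-membered ring. The molecules differ in more than the groups next to the axis.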